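Look at `C[S@@:1](=[O:4])[S:7][CH2:3]c1ccccc1F>>C[S:1][OH:4].Fc1ccccc1[CH:3]=[S:7]`: which bonds have to be made and broken? H3-O4 has to form, and H3-C3 and S7-S1 have to break. The step drawn here, read from left to right, is a syn elimination of a thiosulfinate over five centres, giving a thiocarbonyl compound and a sulfenic acid. What do you start from? Read `C[S@@:1](=[O:4])[S:7][CH2:3]c1ccccc1F` outward from S1, a stereocentre as drawn that carries a methyl group, O4 and S7. S7 is joined to C3, a methylene carbon on a benzene ring. Where is the fluorine? On the ring carbon next to the one that bears C3. Which atom receives H3? O4, the oxygen on S1, and H3 comes from C3, the carbon bound to S7. At the saddle point O4, S1, S7, C3 and H3 form a ring of five atoms. What comes out? Two molecules. In `C[S:1][OH:4]`, S1-O4 drops to a single bond and O4 bears the former H3; in `Fc1ccccc1[CH:3]=[S:7]`, C3-S7 rises to a double bond and C3 bears one hydrogen beside the fluorinated ring. Measured from the reactant at its lowest located minimum, the two barriers share one level, B3LYP-D3(BJ)/def2-SVP in the gas phase, which also gave geometries and harmonic frequencies; in this class one molecule passes through the saddle point. No vibration is ever at rest; what all of them keep at absolute zero is the zero-point energy, and its change enters the barrier. With zero-point energy the barrier of this step reads 10.6 kcal/mol, in electronic energy 14.1 kcal/mol: they differ by the correction, -3.5 kcal/mol. Among 32 steps of this class the correction runs from -3.7 kcal/mol to -3.3 kcal/mol in four cases of five, with -3.6 kcal/mol as its median; the step told here lies inside that range. With 3.6 kcal/mol taken off, the electronic barrier met the barrier with zero-point energy within 0.3 kcal/mol in at least four of five counted steps; the same serves for a further step of the class. On this step the rule predicts 10.5 kcal/mol, the calculation finds 10.6 kcal/mol, 0.1 kcal/mol away, inside the margin.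

How often such an estimate holds was counted on some computed cases of the class; for further cases it may hold less often.

Oxidised sulfur needs a larger basis than def2-SVP. This step's electronic barrier is better taken from ωB97M-V/def2-TZVP, which on the same geometries gives 25.9 kcal/mol.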